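`C[CH:9]=[N+:2]=[N-:5].C[C:3](C(=O)C(F)(F)F)=[CH2:8]`

The question is what each molecule of this step carries at its reacting atoms and which bonds differ between the two sides. On the left, C9 of the diazo compound bears a methyl group and one hydrogen, C3 of the alkene bears a methyl group and a trifluoroacetyl group, and C8, the other alkene carbon, is a methylene end: `C[CH:9]=[N+:2]=[N-:5].C[C:3](C(=O)C(F)(F)F)=[CH2:8]>>C[C@H:9]1[N:2]=[N:5][C@@:3](C)(C(=O)C(F)(F)F)[CH2:8]1`.

The step drawn here, read from left to right, is a 1,3-dipolar cycloaddition of a diazo compound to an alkene.

One reactant is diazoethane: C9 is doubly bonded to N2, N2 is doubly bonded to N5, and as drawn N2 carries a positive formal charge and N5 a negative one. The other reactant has its double bond between C3 and C8, and the carbonyl carbon of its trifluoroacetyl group is bonded directly to C3. The product is one neutral molecule with a five-membered ring, running C9, N2, N5, C3, C8 and back to C9, in which N2 and N5 are joined by a double bond and carry no formal charge. Two bonds form: C9-C8 joins the diazo carbon to the methylene end, and N5-C3 joins the terminal nitrogen to the substituted alkene carbon. C9-N2 drops to a single bond, and C8-C3 drops to a single bond. C9 and C3 are drawn as stereocentres, each with its configuration specified.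

The two levels differ in how the energy is computed, not in the structures: the geometries are those of B3LYP-D3(BJ)/def2-SVP; the energies are electronic, in the gas phase; each reaction energy is taken between the separate, relaxed molecules of the two sides. This step's reaction energy is -33.1 kcal/mol at M06-2X/def2-TZVP and -37.7 kcal/mol at ωB97M-V/def2-TZVP: a shift of -4.6 kcal/mol. Over 719 counted steps of this class, the median shift is -4.3 kcal/mol and eight of ten fall between -4.9 kcal/mol and -3.6 kcal/mol; this step, one of those counted, lies inside that span. As to a further step of the class, the estimate of the reaction energy at ωB97M-V/def2-TZVP is the value at M06-2X/def2-TZVP less 4.3 kcal/mol, usually to within 0.7 kcal/mol, that span's farthest reach from its median; what the margin covers is the shift's spread among the counted steps, not the error of either level. On this step: -33.1 kcal/mol less 4.3 kcal/mol gives -37.4 kcal/mol; the value computed at ωB97M-V/def2-TZVP is -37.7 kcal/mol, 0.3 kcal/mol away, inside the margin.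

How often such an estimate holds was counted on some computed cases of the class; for further cases it may hold less often.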